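What can be read off the drawing before any energy is asked for? In `Clc1ccccc1[C:9](/[CH:6]=[CH:3]\[CH:2]=[CH2:8])=[O:4]` the carbonyl carbon C9 bears a chlorophenyl ring, with the chlorine on the ring carbon next to the point of attachment. From C9 a chain of four carbons runs out through C6, C3 and C2 to the methylene end C8. The oxygen O4 sits on C9. In the product `Clc1ccccc1[C:9]1=[CH:6][CH:3]=[CH:2][CH2:8][O:4]1` a six-membered ring has closed. C8-O4 forms. C9-O4 drops to a single bond, and so do C3-C6 and C8-C2. C6-C9 rises to a double bond, as does C2-C3.

How high should the climb be? The forecaster reasoned that the chain is already cis at its inner double bond, so that closure would need only a rotation of the carbonyl group. It expected the chlorine to twist the aryl ring away from conjugation with the carbonyl group, which should make giving up the open form cheaper. The forecaster judged closures of this kind to be quick and reversible. On the balance between the two sides, the forecaster argued that a strong double bond to oxygen would be traded for single bonds, and it expected the new ring to come out only a little below the open chain.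

Which number is meant by the barrier? The convention comes before any value: unless something else is named, an energy here is an electronic energy at ωB97M-V/def2-TZVP on geometries from B3LYP-D3(BJ)/def2-SVP in the gas phase, and a barrier is counted from the reactant at its lowest located minimum. For this closure the calculation finds a barrier of 22.2 kcal/mol in electronic energy above the reactant at its lowest located minimum at ωB97M-V/def2-TZVP//B3LYP-D3(BJ)/def2-SVP in the gas phase. The blind forecast of 22.0 kcal/mol for the barrier in electronic energy above the reactant at its lowest located minimum at ωB97M-V/def2-TZVP//B3LYP-D3(BJ)/def2-SVP in the gas phase lies 0.2 kcal/mol under the calculated value and counts as a hit. As for the energy difference between the two sides, the blind forecast of -4.0 kcal/mol for the reaction energy in electronic energy between the separate, relaxed molecules of the two sides at ωB97M-V/def2-TZVP//B3LYP-D3(BJ)/def2-SVP in the gas phase lies 2.0 kcal/mol under the calculated value and counts as a hit.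

What happens to the number when the geometries stay and only the level is exchanged? Side by side, the barrier in electronic energy above the reactant at its lowest located minimum in the gas phase, always with the saddle point and the minima on both sides as optimised at B3LYP-D3(BJ)/def2-SVP, comes to 21.2 kcal/mol at B3LYP-D3(BJ)/def2-SVP, 21.0 kcal/mol at B3LYP-D3(BJ)/6-31G(d), 23.3 kcal/mol at M06-2X/6-311+G(d,p), 22.6 kcal/mol at ωB97X-D/def2-SVP and 22.2 kcal/mol at ωB97M-V/def2-TZVP. Each shift can then be counted against the geometry's own level. With the other basis set, going from B3LYP-D3(BJ)/def2-SVP to B3LYP-D3(BJ)/6-31G(d)//B3LYP-D3(BJ)/def2-SVP, in electronic energy in the gas phase, moves the barrier, counted from the reactant at its lowest located minimum, by 0.2 kcal/mol, which counts as about the same. Next, going from B3LYP-D3(BJ)/def2-SVP to ωB97X-D/def2-SVP//B3LYP-D3(BJ)/def2-SVP, in electronic energy in the gas phase, raises the barrier, counted from the reactant at its lowest located minimum, by 1.4 kcal/mol. Finally, going from B3LYP-D3(BJ)/def2-SVP to M06-2X/6-311+G(d,p)//B3LYP-D3(BJ)/def2-SVP, in electronic energy in the gas phase, raises the barrier, counted from the reactant at its lowest located minimum, by 2.0 kcal/mol.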